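Question: which bonds change, and between which atoms, in the step `F[C@H:9]([F:5])[CH2:2][SiH3:4]>>[F:5][SiH3:4].F[CH:9]=[CH2:2]`? The reactant `F[C@H:9]([F:5])[CH2:2][SiH3:4]` carries two fluorine atoms and one hydrogen on C9, and C9 is bonded to the methylene carbon C2, which bears the silyl group with Si4 and its three hydrogens. The step drawn here, read from left to right, is a four-centre beta-elimination of a 2-substituted ethylsilane. Of the two fluorine atoms, F5 is the one that reacts: C9-F5 breaks, Si4-C2 breaks, Si4-F5 forms, and C2-C9 rises to a double bond. One molecule becomes two: fluorosilane `[F:5][SiH3:4]`, where Si4 now bears F5 and three hydrogens, and fluoroethene `[CH2:2]=[CH:9]F`, where the new double bond joins C9, bearing one fluorine and one hydrogen, to C2, bearing two hydrogens. Both barriers count from the reactant at its lowest located minimum, at B3LYP-D3(BJ)/def2-SVP in the gas phase, with geometries and harmonic frequencies of that level; in this class one molecule passes through the saddle point. The zero-point energy is the vibrational energy left at absolute zero; the saddle point's share less the starting point's is added to the electronic barrier. For this step the calculation gives 40.6 kcal/mol in electronic energy and 39.0 kcal/mol with zero-point energy: its correction is -1.6 kcal/mol. Counted over 138 of the class's steps, the correction has a median of -1.5 kcal/mol; the middle four fifths reach from -1.8 kcal/mol to -1.1 kcal/mol; the step told here lies inside that range. On a further step of the class take 1.5 kcal/mol off the electronic barrier and keep a margin of 0.4 kcal/mol: that held in at least four of five counted steps. What the median correction gives here, 39.1 kcal/mol, misses the computed 39.0 kcal/mol by 0.1 kcal/mol: inside the margin.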